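`CC(=O)[O:6][C@:2]1(C)[N:8]=[N:5]1`

Read off the drawing, the reacting carbon C2 carries a methyl group and an ester oxygen, O6, besides its two ring nitrogens. The reaction as drawn is `CC(=O)[O:6][C@:2]1(C)[N:8]=[N:5]1>>CC(=O)[O:6][C:2]C.[N:8]#[N:5]`. The step drawn here, read from left to right, is a loss of dinitrogen from a diazirine to a carbene.

The left side is one molecule. C2, N8 and N5 make up a three-membered ring, and that ring holds a nitrogen-nitrogen double bond between N8 and N5. C2 is the one ring carbon, and it has four single bonds: to N8, to N5, to O6 and to the carbon of the methyl group. Neither nitrogen carries a hydrogen or any other substituent; each has its two ring neighbours and nothing else. The other bond of O6 goes to the carbonyl carbon of the acetyl group, which carries a carbonyl oxygen and a second methyl group. There are no formal charges anywhere in the drawing.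

Two bonds break in this step, C2-N8 and C2-N5, and both of them belong to C2. No bond forms between atoms that were apart. N8 and N5 leave as one unit, still joined to each other, and the link between them is drawn as a triple bond on the right-hand side, where it was double in the ring. The ring is gone. C2 now bears two substituents, O6 and the methyl group, and it is the carbene carbon. The acetyl group stands unchanged in the drawing.

Electronic energies in the gas phase, barriers from the reactant at its lowest located minimum; both levels on geometries from B3LYP-D3(BJ)/def2-SVP. This step's barrier is 35.1 kcal/mol at B3LYP/def2-SVP and 34.5 kcal/mol at B3LYP-D3(BJ)/def2-SVP: it moves by -0.6 kcal/mol. The 53 steps of its class computed alike show -0.3 kcal/mol in the median for that change, eight of ten between -0.9 kcal/mol and +0.6 kcal/mol: this step lies inside that span. The class's median move, -0.3 kcal/mol, is small: what counts on a next step of this class computed alike is the allowance: the barrier at B3LYP/def2-SVP with the median added came within 0.9 kcal/mol of the barrier at B3LYP-D3(BJ)/def2-SVP in eight of ten or more of these steps. For this step too the sum came within the allowance: 34.8 kcal/mol, 0.3 kcal/mol from its barrier at B3LYP-D3(BJ)/def2-SVP; with nothing added the two barriers lie 0.6 kcal/mol apart; this step is itself among the 53 steps counted.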